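The reaction `FC(F)(F)Oc1ccc([C:4]#[N+:8][S-:5])cc1.Cl[C:3]#[CH:1]>>FC(F)(F)Oc1ccc(-[c:4]2[n:8][s:5][cH:1][c:3]2Cl)cc1` places a benzene ring on C4, a chlorine atom on C3 and a hydrogen atom on C1, while S5 is a terminal atom bonded to N8 alone. As drawn, from left to right, this step is a 1,3-dipolar cycloaddition of a nitrile sulfide to an alkyne. The three-atom unit of the nitrile sulfide runs from C4 through N8 to S5: C4 is joined to N8 by a triple bond and N8 to S5 by a single bond, with a formal positive charge on N8 and a formal negative charge on S5. The benzene ring on C4 holds a trifluoromethoxy group at the position para to C4, and an oxygen atom links that ring to a carbon atom bearing three fluorine atoms. The alkyne is chloroacetylene, in which a triple bond joins C3 to C1. Two bonds form, and each joins one molecule to the other. C4-C3 is a new bond between the carbon bearing the benzene ring and the carbon bearing chlorine. S5-C1 is a new bond between the terminal sulfur and the carbon bearing hydrogen. C4-N8 and C3-C1, each drawn as a triple bond on the left, are drawn as ring bonds on the right. The product holds a new five-membered ring, C4, N8, S5, C1 and C3 in that sequence, with nitrogen and sulfur adjacent and with the formal charges gone. In this ring C4 bears the benzene ring, C3 bears chlorine and C1 bears hydrogen.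
On geometries from B3LYP-D3(BJ)/def2-SVP throughout: electronic energies in the gas phase, with barriers from the separated molecules. This step's barrier is 15.9 kcal/mol at B3LYP/def2-SVP and 8.3 kcal/mol at B3LYP-D3(BJ)/def2-SVP: it moves by -7.6 kcal/mol. Among the 298 steps of its class computed alike the median move is -8.1 kcal/mol; between -10.0 kcal/mol and -6.1 kcal/mol lie eight of ten: this step lies inside that span. What to allow for on a next step of this class computed alike: 2.0 kcal/mol around the barrier at B3LYP/def2-SVP with the class's median added, as in eight of ten or more of these steps. This step's own sum, 7.8 kcal/mol, misses its barrier at B3LYP-D3(BJ)/def2-SVP by 0.5 kcal/mol: within the allowance.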